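Which bonds have to be made and broken in `Clc1ccc(-[c:7]2[cH:5][cH:6][c:8]([O:13][CH2:11][CH:2]=[CH2:10])[cH:1][cH:4]2)cc1>>Clc1ccc([C:7]2=[CH:5][C@H:6]([CH2:10][CH:2]=[CH2:11])[C:8](=[O:13])[CH:1]=[CH:4]2)cc1`? C6-C10 forms and O13-C11 breaks. These two are the bonds gained and lost outright; every other change is a change of order between atoms that stay joined. In `[CH2:10]=[CH:2][CH2:11][O:13][c:8]1[cH:6][cH:5][c:7](-c2ccc(Cl)cc2)[cH:4][cH:1]1`, O13 joins C8 of the central benzene ring to C11, the methylene carbon of the allyl group. C2 is the middle carbon of that group and C10 its terminal carbon. C6 is a ring carbon next to C8, and it bears a hydrogen.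

What becomes of the allyl group? C2-C10 drops to a single bond and C11-C2 rises to a double bond. The group ends up joined to the ring through C10, the carbon at its open end in the reactant, and C11 becomes the terminal methylene.

What becomes of the central ring? C8-O13 rises to a double bond, so C8 bears a carbonyl oxygen. C6-C8 drops to a single bond, and C6-C5 drops to a single bond. C5-C7 rises to a double bond, and C4-C1 rises to a double bond. The benzene ring has become the ring of `[CH2:11]=[CH:2][CH2:10][C@H:6]1[CH:5]=[C:7](c2ccc(Cl)cc2)[CH:4]=[CH:1][C:8]1=[O:13]`: six carbons, a carbonyl at C8, two carbon-carbon double bonds, and a saturated C6 that carries a hydrogen and the allyl group. The chlorophenyl ring stays on C7.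

How are the reacting atoms joined at the saddle point? C6, C8, O13, C11, C2 and C10 form a ring of six atoms there, in a chair. C6-C10 and O13-C11 both lie in that ring; C6-C5, C5-C7 and C4-C1 lie outside it.

How high does that saddle point stand?

No structure was relaxed in a solvent: each number there rests on single points at the gas-phase geometries and is set against the gas phase; energies are electronic, at B3LYP-D3(BJ)/def2-SVP, the barrier counted from the minimum at the reactant end of the path; 0.5 kcal/mol or less counts as about the same. The calculation gives the step a barrier of 34.0 kcal/mol in the gas phase. With the conductor-like model, acetonitrile lowers the barrier by 1.9 kcal/mol; toluene lowers it by 1.0 kcal/mol. With SMD, acetonitrile lowers the barrier by 1.3 kcal/mol; toluene lowers it by 0.6 kcal/mol. Between the conductor-like model and SMD the barrier differs most for acetonitrile: by 0.6 kcal/mol, SMD's being the higher.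

The charges are IAO charges. The labelled atoms are the six carbons of the central ring, C1, C4, C5, C6, C7 and C8, the three carbons of the allyl group, C2, C10 and C11, and the oxygen O13; at them C6-C10 forms, O13-C11 breaks, C8-O13, C11-C2, C5-C7 and C4-C1 rise to double bonds, and C6-C8, C2-C10 and C6-C5 drop to single bonds. The labelled atoms bear 0.19 e more charge, whatever its sign, at the transition state than at the reactant end of the path. Take 100 steps computed alike whose labelled atoms bear over 0.10 e more charge, signs aside, at the transition state: acetonitrile in the conductor-like model lowers the barrier in 64 of them, leaves it about the same in 21 and raises it in 15; this step is among the 64 with the lower barrier; in SMD acetonitrile lowers this step's barrier.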